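Start with what sits on the reacting atoms. In the alkene partner `O[C:2](O)=[CH2:3]`, C2 carries two hydroxyl groups and is double-bonded to C3, a plain methylene end. In the imine partner `C/[CH:4]=[N:9]/[H]`, C4 carries a methyl group and the hydrogen H4, and it is double-bonded to N9, which carries H9. The products are `C[C:4]#[N:9]` and `[CH3:3][CH:2](O)O`. Reading one side against the other, two hydrogens cross from the imine to the alkene. C3-H4 forms and C2-H9 forms. H4-C4 breaks and H9-N9 breaks. The reacting atoms make a ring of six in the transition state, with a hydrogen on each of the two bridges between the partners.

What would one expect from the drawing alone? The forecaster reasoned that an uncharged pair with no catalyst, needing both hydrogens in flight at once, should face a high barrier. It reasoned that the strong new bonding between carbon and nitrogen would pull that barrier down somewhat. The forecaster argued that the polarity is mismatched, with the protic hydrogen on nitrogen sent to the carbon bearing the hydroxyl groups and the hydridic one sent to the methylene end, and that this would keep the transfer poorly polarised. On the sequence, the forecaster expected the bond from C4 to its hydrogen to be the harder one and the one to move ahead of the new bond at C2, since it thought the bond from nitrogen to hydrogen would loosen easily once the lone pair began to turn toward the triple bond. The forecaster pictured both hydrogens near the middle of their journeys at the saddle. It expected no hidden intermediate and no second phase behind the saddle.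

Two conventions before any number. For the energies, energies are given in electronic energy at B3LYP-D3(BJ)/def2-SVP in the gas phase, unless something else is named, and a barrier is counted from the complex of the two partners. For the bonding, by bond order is meant the Wiberg bond order in the IAO basis, by charge the IAO charge.

Now walk the path from the reactant end, watching where the two hydrogens stand between their old and new partners. According to the calculation, 2% into the stretch of the path in which the bonds change, the electronic energy at B3LYP-D3(BJ)/def2-SVP in the gas phase stands at 27.2 kcal/mol above the complex of the two partners; C3-H4 is 1.82 Å long (bond order 0.07), C2-H9 is 1.94 Å long (0.04), H4-C4 is 1.11 Å long (0.86), H9-N9 is 1.03 Å long (0.88).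

The next thing to ask is how high the top of the path stands. The calculation gives a barrier of 52.5 kcal/mol in electronic energy above the complex of the two partners at B3LYP-D3(BJ)/def2-SVP in the gas phase, and beside it a barrier of 57.1 kcal/mol in electronic energy above the complex of the two partners at ωB97M-V/def2-TZVP//B3LYP-D3(BJ)/def2-SVP in the gas phase. On the height, the blind forecast of 38.0 kcal/mol for the barrier in electronic energy above the complex of the two partners at B3LYP-D3(BJ)/def2-SVP in the gas phase came out 14.5 kcal/mol too low.

Where on the path does that top lie? By the calculation, the transition state comes at 40% of the stretch of the path in which the bonds change. On its character, the blind forecast that the transition state would be central holds: judged by how far the bond changes have come, the transition state is central.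

Do the two new bonds to hydrogen go separately? The calculation finds that along the path C3-H4 and C2-H9 change together. On the sequence of the breaking and the forming bond, the blind forecast that H4-C4 would change before C2-H9 along the path stays open: the calculation does not settle it. On the course of the path as a whole, the forecast that the path would run in one stage holds: along the path the bonds change in one stage.

Last, look at the product end, where the hydrogens should be checked against the atoms they left. There the calculation shows that 97% into the stretch of the path in which the bonds change, the electronic energy at B3LYP-D3(BJ)/def2-SVP in the gas phase stands at 14.3 kcal/mol above the complex of the two partners; C3-H4 is 1.10 Å long (bond order 0.95), C2-H9 is 1.08 Å long (0.84), H4-C4 is 2.16 Å long (0.02), H9-N9 is 1.67 Å long (0.09).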